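At the reactant end of the path stand two partners, `C[C:8](F)=[C:3]=O` and `CCC[CH:5]=[O:6]`. One is a ketene: C8 carries a methyl group and a fluorine atom and is doubly bonded to C3, and C3 is doubly bonded to its oxygen atom. The other is butanal: C5 carries a propyl group and a hydrogen atom and is doubly bonded to O6. Neither partner holds a stereocentre as drawn, and no atom on either side carries a formal charge.

The product end is `CCC[C@@H:5]1[O:6][C:3](=O)[C@@:8]1(C)F`, a beta-lactone with a four-membered ring. Going round this ring one meets C5, C8, C3 and O6. The ketene thus contributes the carbon pair C8 and C3, and the aldehyde contributes the pair C5 and O6. Two bonds must form to close the ring, C8-C5 and C3-O6. In the same step, C8-C3 drops to a single bond and C5-O6 drops to a single bond. C3 keeps its double bond to the oxygen atom outside the ring. Counting neighbours gives the same account: C8 goes from three to four, C5 from three to four, C3 from two to three and O6 from one to two. The drawn product has defined configurations at C5 and C8.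

The drawings leave several things open. How high is the barrier on the way from the two partners to the ring? Where along the path does the transition state lie? Which of the two new bonds has come further there? In how many stages do the bonds change?

Energies are given in electronic energy at B3LYP-D3(BJ)/def2-SVP in the gas phase, unless something else is named, and a barrier is counted from the complex of the two partners; bond orders are Wiberg bond orders in the IAO basis. The atom pairs to look at on the climb are C8 with C5 and C3 with O6, each unbonded at the reactant end. On the climb, at 25% of the stretch of the path in which the bonds change the electronic energy at B3LYP-D3(BJ)/def2-SVP in the gas phase is 20.2 kcal/mol above the complex of the two partners, with C8-C5 at 2.60 Å (bond order 0.18), C3-O6 at 1.70 Å (0.49).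

The next thing to locate is the transition state. The transition state lies at 28% of the stretch of the path in which the bonds change. The climb to it comes out as a barrier of 20.4 kcal/mol in electronic energy above the complex of the two partners at B3LYP-D3(BJ)/def2-SVP in the gas phase, and beside that stands a barrier of 23.0 kcal/mol in electronic energy above the complex of the two partners at ωB97M-V/def2-TZVP//B3LYP-D3(BJ)/def2-SVP in the gas phase.

Now the two new bonds at this saddle point. Judged by how far the bond changes have come, the transition state is early, and C3-O6 is further along than C8-C5 at the transition state. Over the whole stretch, C3-O6 is half changed at 28% of the stretch of the path in which the bonds change, and C8-C5 is half changed at 49% of that stretch. The question of the stages remains. Along the path the bonds change in one stage.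

What remains to look at is the closing ring at the product end of the stretch. There, at 98% of the stretch of the path in which the bonds change the electronic energy at B3LYP-D3(BJ)/def2-SVP in the gas phase is 13.7 kcal/mol below the complex of the two partners, with C8-C5 at 1.63 Å (bond order 0.90), C3-O6 at 1.37 Å (1.00).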